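Let us read the changing bonds off the drawing: `O/[CH:1]=[CH:2]\[C:3](=[O:8])[NH2:7]>>O[CH:1]([CH:2]=[C:3]=[O:8])[NH2:7]`. We have a primary amide whose carbonyl carbon carries an alkene, and the remote alkene carbon bears a hydroxyl group. The amino group migrates along the chain: N7-C1 forms and C3-N7 breaks. On the right we see a ketene attached to a carbon that holds both the hydroxyl and the amino group.

In the order reactant end of the path, transition state, product end, the bonds that change have these Wiberg orders (IAO basis, at B3LYP-D3(BJ)/def2-SVP): N7-C1 0.02, 0.43, 1.04; C3-N7 1.21, 0.84, 0.02; C1-C2 1.79, 1.23, 0.97; C3-C2 1.01, 1.32, 1.70; C3-O8 1.67, 1.70, 2.06.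

The transition state has a single imaginary frequency of 583i cm-1; of the stretching of the two forming and breaking bonds in that mode N7-C1 makes up the largest share, 96%.

In e, and once more in the order reactant end of the path, transition state, product end, the labelled atoms bear these IAO charges, at B3LYP-D3(BJ)/def2-SVP: C1 0.07, 0.25, 0.22; C2 -0.25, -0.41, -0.37; C3 0.42, 0.39, 0.44; N7 -0.49, -0.46, -0.55; O8 -0.50, -0.47, -0.27.

C2 is the middle carbon of our chain, the alkene carbon next to the amide carbonyl on the left and the ketene carbon bearing hydrogen on the right. In the calculation, among the labelled atoms C2 has become more negative by 0.16 e on the way to the transition state, more than any other. Its neighbour C1 is the carbon that carries the hydroxyl group and that receives the nitrogen of the amino group. For this atom we find that on the way to the transition state C1 has become more positive by 0.18 e: the largest such shift among the labelled atoms.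

Of the whole shift in charge on the labelled atoms about half lies before the transition state.

Added up over the changing bonds that end at one atom, the Wiberg orders at the reactant end of the path, at the transition state and at the product end come to: C2 (C1-C2 and C3-C2): 2.80, 2.55, 2.67, lowest at the transition state; C1 (N7-C1 and C1-C2): 1.81, 1.66, 2.01, lowest at the transition state.

For the migration of the amino group from the carbonyl carbon to the hydroxyl-bearing carbon, the calculation gives a 59.6 kcal/mol barrier in electronic energy above the minimum at the reactant end of the path at ωB97M-V/def2-TZVP//B3LYP-D3(BJ)/def2-SVP in the gas phase.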